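Bonds to break in `COC(OC)[C@:3]1(C)[CH2:2][C:1](=O)[N:9]1C>>COC(OC)[C:3](C)=[CH2:2].C[N:9]=[C:1]=O`: C2-C1 and C3-N9. Left behind on the two fragments, C2-C3 rises to a double bond and N9-C1 rises to a double bond. The step drawn here, read from left to right, is a [2+2] cycloreversion of a beta-lactam to an alkene and an isocyanate.

The reactant holds a four-membered ring. Around it, C1 carries the carbonyl oxygen, C2 is a methylene, N9 bears a methyl group, and C3 bears a methyl group and a dimethoxymethyl group. The two breaking bonds stand opposite each other in the ring: C2-C1 joins two carbons, C3-N9 joins carbon to nitrogen.

Do both bonds go in a single event, or does an intermediate sit between? Which of the two goes first? Where does the saddle point lie between the ring and the two fragments? And what does it all cost?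

Geometry to begin with. The ring starts with C2-C1 measuring 1.54 Å at the reactant end of the path and C3-N9 measuring 1.47 Å. The saddle point, with a single imaginary frequency of 565i cm-1, shows C2-C1 at 1.85 Å and C3-N9 at 2.33 Å at the transition state.

A convention before going on: the charges are IAO charges and the bond orders are of Wiberg's kind, in the IAO basis, at B3LYP-D3(BJ)/def2-SVP. The bond order of C3-N9 at the transition state, 0.14, is smaller than that of C2-C1, 0.50. For the other two bonds, the saddle point has C2-C3 with a bond order of 1.36 at the transition state and N9-C1 with a bond order of 1.56. Measured against the whole change, C3-N9 stands at 85% of its change in bond order, while C2-C1 stands at 47% of its change in bond order. On average the two breaking bonds stand at 66% of their change in bond order, and the transition state is late.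

Which bond goes first, and is there a break in the path? Along the path C3-N9 changes before C2-C1, and along the path the bonds change in one stage.

What happens to the charges at the two ends of C3-N9? N9 carries -0.19 e on N9 at the reactant end of the path and -0.46 e on N9 at the transition state. C3 carries 0.12 e on C3 at the reactant end of the path and 0.20 e on C3 at the transition state.

Now the motion at the saddle point itself. C2-C1 makes up 81% of the stretching of the two breaking bonds in the imaginary mode.

Now the cost, and where the step ends. The level is ωB97M-V/def2-TZVP//B3LYP-D3(BJ)/def2-SVP in the gas phase, the energies are given in electronic energy and a barrier is counted from the reactant at its lowest located minimum, unless something else is named. The climb comes out as a 55.9 kcal/mol barrier in electronic energy above the reactant at its lowest located minimum at ωB97M-V/def2-TZVP//B3LYP-D3(BJ)/def2-SVP in the gas phase. For a check on the medium, the barrier, counted from the reactant at its lowest located minimum, moves by 0.4 kcal/mol on the way from the gas phase into the SMD (solvation model based on density) continuum model of acetonitrile, at B3LYP-D3(BJ)/def2-SVP, in electronic energy: the two values count as about the same. The step ends with a 20.2 kcal/mol reaction energy in electronic energy between the separate, relaxed molecules of the two sides at ωB97M-V/def2-TZVP//B3LYP-D3(BJ)/def2-SVP in the gas phase.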